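We begin with what the drawing on the board gives us, so here it is: `[Br-:5].C[S@+:9](CC1CC1)[CH3:1]>>[Br:5][CH3:1].C[S:9]CC1CC1`. Look at the sulfur on the left, S9. It carries a formal positive charge and three carbon groups. One of them is the methyl carbon C1, the atom we have labelled. A second methyl group sits on the same sulfur, unlabelled. The third group is a methylene joined to a cyclopropane ring. That ring has three carbons and appears unchanged on both sides of the arrow.

The partner on the left is a bromide anion, Br5, a single atom with a formal negative charge. So the left side holds a cation and an anion, and the right side holds two neutral molecules: `[CH3:1][Br:5]` and `C[S:9]CC1CC1`. On the right, S9 has two carbon neighbours where it had three. C1 keeps its three hydrogens and has Br5 as its fourth neighbour in place of S9. Two bonds change, and both meet at C1: Br5-C1 forms and C1-S9 breaks. We have one carbon to watch and two distances on it.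

The step drawn here, read from left to right, is a bimolecular nucleophilic substitution at an onium salt by an anion. What the drawing leaves open is the shape of the climb, and for that we turn to the calculation. The path has a single stage. For our walk along that path, here the level is B3LYP-D3(BJ)/ma-def2-SVP (with p functions on hydrogen) in a conductor-like polarizable continuum model of acetonitrile, energies are told in electronic energy and a barrier is measured from the complex of the two partners, save where something else is named; the geometries were optimised in that medium too. The charges are IAO charges and the bond orders are of Wiberg's kind, in the IAO basis.

Our eye goes to C1 and its two bonds, Br5-C1 and C1-S9. In the calculation, 23% of the way along the stretch of the path in which the bonds change, the electronic energy at B3LYP-D3(BJ)/ma-def2-SVP (with p functions on hydrogen) in a conductor-like polarizable continuum model of acetonitrile lies 15.1 kcal/mol above the complex of the two partners; Br5-C1 measures 2.74 Å (bond order 0.16), C1-S9 measures 2.12 Å (0.78).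

Where does the transition state lie? 54% of the stretch of the path in which the bonds change lies before the transition state.

And how far have Br5-C1 and C1-S9 changed at that saddle point? The two forming and breaking bonds have made 56% of their change in bond order at the transition state, on average: by that measure (under 40% early, over 60% late) it is central; where it lies on the way, in per cent of the stretch, is another measure.

How high is that saddle point? The calculation finds a barrier of 23.7 kcal/mol in electronic energy above the complex of the two partners at B3LYP-D3(BJ)/ma-def2-SVP (with p functions on hydrogen) in a conductor-like polarizable continuum model of acetonitrile. Right beside it stands a barrier of 28.8 kcal/mol in electronic energy above the complex of the two partners at ωB97M-V/def2-TZVP//B3LYP-D3(BJ)/ma-def2-SVP (with p functions on hydrogen) in a conductor-like polarizable continuum model of acetonitrile.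

Now we go on along the stretch and look again at Br5-C1 and C1-S9. On the computed path, 96% of the way along the stretch of the path in which the bonds change, the electronic energy at B3LYP-D3(BJ)/ma-def2-SVP (with p functions on hydrogen) in a conductor-like polarizable continuum model of acetonitrile lies 15.3 kcal/mol above the complex of the two partners; Br5-C1 measures 2.04 Å (bond order 0.91), C1-S9 measures 2.88 Å (0.07).

From the point at 96% of that stretch the energy has 3.7 kcal/mol yet to fall to the minimum at the product end of the path. Next comes a reaction energy that comes to 11.6 kcal/mol in electronic energy between the minima at the two ends of the path at B3LYP-D3(BJ)/ma-def2-SVP (with p functions on hydrogen) in a conductor-like polarizable continuum model of acetonitrile.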